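I start with the drawing: `FC(F)(F)c1cccc(C[S:4][O:7][CH2:1][C:2]#[CH:8])c1>>FC(F)(F)c1cccc(C[S@@:4]([CH:8]=[C:2]=[CH2:1])=[O:7])c1`. S4 carries two groups, O7 and a methylene carbon that bears the aromatic ring. O7 is bonded to the methylene C1. C1 is bonded to C2, and C2 is triple-bonded to the terminal C8. I read off the change. C8-S4 forms and C1-O7 breaks. The reacting atoms S4, O7, C1, C2 and C8 form a ring of five atoms at the transition state.

Now the second member, drawn the same way: `c1coc(C[S:4][O:7][CH2:1][C:2]#[CH:8])n1>>c1coc(C[S@:4]([CH:8]=[C:2]=[CH2:1])=[O:7])n1`. I see one change. The 3-(trifluoromethyl)phenyl ring is replaced by an oxazol-2-yl ring. That ring sits on the methylene carbon bonded to S4. This methylene carbon forms and breaks no bond, so the change stands one saturated carbon away from a reacting atom.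

The forecaster argued that a ring behind a saturated carbon could act only weakly. A more withdrawing group next to sulfur should make sulfur a poorer donor toward C8 and should raise the barrier a little. The forecaster judged the oxazol-2-yl ring to be the more withdrawing of the two. It reasoned that the oxazole nitrogen might offer sulfur a small stabilising contact and might partly cancel that penalty. The forecaster concluded that the two barriers would be about the same and that the gap would be a very slight one in favour of the 3-(trifluoromethyl)phenyl member.

What follows is electronic energy at ωB97M-V/def2-TZVP on geometries from B3LYP-D3(BJ)/def2-SVP in the gas phase wherever nothing else is named, with each barrier counted from the reactant at its lowest located minimum. The blind forecast that the two barriers would come out about the same does not hold: the barrier in electronic energy above the reactant at its lowest located minimum at ωB97M-V/def2-TZVP//B3LYP-D3(BJ)/def2-SVP in the gas phase for the 3-(trifluoromethyl)phenyl member, 24.2 kcal/mol, is higher than that for the oxazol-2-yl member, 22.2 kcal/mol. In the calculation, the barrier in electronic energy above the reactant at its lowest located minimum at ωB97M-V/def2-TZVP//B3LYP-D3(BJ)/def2-SVP in the gas phase of the oxazol-2-yl member lies 2.0 kcal/mol below that of the 3-(trifluoromethyl)phenyl member. On the size of the gap, the blind forecast of 0.6 kcal/mol for the gap between the two barriers in electronic energy above the reactant at its lowest located minimum at ωB97M-V/def2-TZVP//B3LYP-D3(BJ)/def2-SVP in the gas phase came out 1.4 kcal/mol too small.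

Now I look at the two transition states. The changed ring hangs near S4. I take C8-S4 next, then C1-O7. In the optimised structures, C8-S4 at the transition state of the 3-(trifluoromethyl)phenyl member, 2.36 Å, is longer than that bond at the transition state of the oxazol-2-yl member, 2.31 Å. For the breaking bond, C1-O7 at the transition state of the oxazol-2-yl member, 1.94 Å, is longer than that bond at the transition state of the 3-(trifluoromethyl)phenyl member, 1.86 Å.

I turn to the bonding: the bond orders are of Wiberg's kind, in the IAO basis, at B3LYP-D3(BJ)/def2-SVP. The mean share of their change in bond order that the two forming and breaking bonds have made at the transition state of the 3-(trifluoromethyl)phenyl member, 45%, is smaller than that at the transition state of the oxazol-2-yl member, 51%. Within one member I can set the two bonds side by side. C1-O7 and C8-S4 are about equally far along at the transition state of the 3-(trifluoromethyl)phenyl member. How evenly do the two bonds change across the pair? The synchronicity at the transition state of the 3-(trifluoromethyl)phenyl member, 0.96, and that at the transition state of the oxazol-2-yl member, 0.94, are about the same. Where on the path does the saddle point stand? The transition state is central in both members.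

I follow the step to its end. In both products S4 bears O7 as a double bond, and the chain C8, C2, C1 is an allene. The reaction energy in electronic energy between the separate, relaxed molecules of the two sides at ωB97M-V/def2-TZVP//B3LYP-D3(BJ)/def2-SVP in the gas phase for the 3-(trifluoromethyl)phenyl member, -4.9 kcal/mol, and that for the oxazol-2-yl member, -5.2 kcal/mol, are about the same.

Does the C1-O7 distance go along with the barrier here?

In this pair the lower barrier in electronic energy above the reactant at its lowest located minimum at ωB97M-V/def2-TZVP//B3LYP-D3(BJ)/def2-SVP in the gas phase goes with the longer C1-O7 distance at the transition state.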